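Read as drawn, the step is `c1ccc([C:3]#[N+:4][CH2-:8])cc1.C[C:6]#[C:9]c1ccco1>>C[C:6]1=[C:9](c2ccco2)[C:3](c2ccccc2)=[N:4][CH2:8]1`. On the left stand two molecules. One of them holds a chain of three atoms, C3, N4 and C8. C3 carries a phenyl ring, and its remaining bonding goes to N4. N4 carries no group of its own: it stands between C3 and C8 and bears the formal positive charge. C8 is a methylene end, with two hydrogens, the formal negative charge and no carbon substituent. The two ends of the chain are therefore unlike: C3 has a ring on it, C8 has hydrogens. The other molecule has C6 and C9 as the two carbons of a triple bond. C6 carries a methyl group. C9 carries a furan ring, joined through the ring carbon next to the ring oxygen, so that this oxygen stands two bonds away from C9. Each end of the triple bond has one substituent, and neither C6 nor C9 bears a hydrogen.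

The step drawn here, read from left to right, is a 1,3-dipolar cycloaddition of a nitrile ylide to an alkyne.

Two bonds form, and each joins one molecule to the other. C3-C9 forms between the phenyl-bearing end of the chain and the furan-bearing end of the triple bond. C8-C6 forms between the methylene end and the methyl-bearing carbon. The drawing shows no bond breaking outright. C9-C6 and C3-N4, each drawn triple on the left, are drawn double on the right. The product holds a five-membered ring with one nitrogen atom in it. Its atoms, in order round the ring, are N4, C8, C6, C9 and C3. The phenyl ring stays on C3 and the furan ring stays on C9, so these two rings stand on neighbouring ring carbons of the product. The methyl group stays on C6, which is now bonded to C8. C8 keeps its two hydrogens and has bonds to N4 and C6. The formal charges of the left side are gone from the drawn product, where N4 and C8 are both neutral. Neither the phenyl ring nor the furan ring has a bond that forms or breaks in this step.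

How far a bond has come means the share that it has made of its change in Wiberg bond order between the path's two ends; energies are electronic, at B3LYP-D3(BJ)/def2-SVP, in the gas phase, counted from the complex of the two partners. 13.0 kcal/mol is the barrier, -82.2 kcal/mol the reaction energy. At the saddle point C3-C9 measures 2.48 Å (bond order 0.18) and C8-C6 measures 2.45 Å (bond order 0.22). At the saddle point the two forming bonds have come 19% of their way on the mean; its class, 207 steps computed alike, has a median of 19%, with eight of ten from 16% to 20%: this step lies at that median. Cut in two at their median reaction energy, -86.8 kcal/mol, these steps stand so: the more downhill half has its saddle points at a median of 18%, the other half at 19%: within a point of each other: in this class the two halves do not part; this step is of the less downhill half. Over 167 classes computed alike the classes' saddle points lie at a median of 26% in the most downhill third of the classes, by their median reaction energies (-107.9 kcal/mol to -35.0 kcal/mol), of 39% in the middle third and of 51% in the third at the uphill end (-7.8 kcal/mol to +38.4 kcal/mol); this step's class, at -86.8 kcal/mol, stands in the first third; for related steps textbooks know this direction, the more downhill the earlier the saddle point, as the Hammond postulate. Eight of ten or more of the steps of this step's class keep within 3 points of its median; allow for as much on a next step of the class.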